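The question is which bonds change, and between which named atoms, in the step `Fc1cc(F)cc([C:2]([C:8]2=[C:5]([CH3:4])CCC2)=[O:9])c1>>Fc1cc(F)cc(/[C:2](=[C:8]2\CCC[C:5]2=[CH2:4])[OH:9])c1`.

In the reactant `[CH3:4][C:5]1=[C:8]([C:2](=[O:9])c2cc(F)cc(F)c2)CCC1`, the carbonyl carbon C2 bears the oxygen O9, the ring carbon C8 and a phenyl ring with two fluorine atoms, both meta to the point of attachment. C8 belongs to a five-membered carbocycle of C8, C5 and three methylene groups, and C5-C8 is drawn as the double bond inside that ring. C5 carries the methyl group, with C4 as its carbon and H4 as the hydrogen that moves.

As drawn, from left to right, this step is a [1,5] sigmatropic shift of hydrogen from a methyl group, cis to the carbonyl group, to the oxygen of an enone or enal, giving a dienol.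

The named atoms form an open chain in the drawing, O9, C2, C8, C5, C4, H4, with the oxygen at one end and the hydrogen at the other. Along it, C2-O9 and C5-C8 are drawn double, while C8-C2 and C4-C5 are drawn single. H4-C4 breaks, and H4-O9 forms. C2-O9 drops to a single bond, and O9 now bears the former H4 as a hydroxyl group on C2. C8-C2 rises to a double bond, which stands outside the ring at C8. C5-C8 drops to a single bond, and C4-C5 rises to a double bond, with C4 now a methylene end on C5. In the product `[CH2:4]=[C:5]1CCC/[C:8]1=[C:2](/[OH:9])c1cc(F)cc(F)c1`, the five-membered ring has no double bond within it, and its adjacent carbons C8 and C5 each carry one outward. Reactant and product are isomers.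

The two barriers told here count from the reactant at its lowest located minimum; in this class one molecule passes through the saddle point; all at B3LYP-D3(BJ)/def2-SVP, geometries and harmonic frequencies too, as an ideal gas at 298.15 K and 1 atm. Zero-point energy, thermal enthalpy and entropy all change on the way up; the first two changes, and minus the temperature times the third, make the electronic barrier a free energy of activation. For this step the calculation gives 28.0 kcal/mol in electronic energy and 26.2 kcal/mol in free energy: its correction is -1.8 kcal/mol. Four in five of 225 counted steps of the class show a correction from -2.0 kcal/mol to -1.2 kcal/mol, median -1.6 kcal/mol; this step's correction lies inside that range. With only the electronic barrier of a further step in hand: take off 1.6 kcal/mol, keep 0.4 kcal/mol as margin; at least four of five counted steps lay inside. The rule's answer for this step is 26.4 kcal/mol, the calculated barrier 26.2 kcal/mol; they part by 0.2 kcal/mol: inside the margin.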